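Student: Which bonds have to be made and broken in `F[CH:9](F)[N+:3]#[C-:4]>>F[CH:9](F)[C:4]#[N:3]`?

Tutor: C9-C4 has to be made and C9-N3 has to be broken. As drawn, from left to right, this step is a rearrangement of an isocyanide to a nitrile. The left side is difluoromethyl isocyanide, `[C-:4]#[N+:3][CH:9](F)F`. Its C9 is a saturated carbon bearing two fluorine atoms and one hydrogen, and its link to the isocyanide group is C9-N3. In that group N3 carries a formal positive charge, C4 carries a formal negative charge, and the drawing has a triple bond between them, with C4 as the end atom of the chain. The right side is difluoroacetonitrile, `[N:3]#[C:4][CH:9](F)F`. On this side C9 is bonded to C4 through the new bond, and N3 is the end atom of the chain, with C9-N3 gone. Neither N3 nor C4 carries a formal charge here. Read along the heavy-atom chain, the left side runs C9, N3, C4 and the right side runs C9, C4, N3. At C9, a carbon takes the place of a nitrogen.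

Each reaction energy is the difference between the reactant and the product, each at its lowest located minimum: what the product side has, less what the reactant side has; in this class one molecule becomes another; geometries, harmonic frequencies and energies are all computed at B3LYP-D3(BJ)/def2-SVP in the gas phase; free energies are for ideal gases at 298.15 K, each species at 1 atm. This step's reaction energy is -12.5 kcal/mol in electronic energy and -12.2 kcal/mol in free energy: a correction of +0.3 kcal/mol. By itself the entropy term is +0.1 kcal/mol: no molecule is gained or lost, so little free motion is traded for vibration or back; the rest of the correction, +0.2 kcal/mol, is zero-point energy and thermal enthalpy. Whatever the class, over 14,077 computed steps in which one molecule becomes another, the largest with 26 non-hydrogen atoms, 0.0 kcal/mol is the median correction, and from -1.7 kcal/mol to +2.8 kcal/mol lie four in five; for any such step of a class not counted here the electronic reaction energy stands as the estimate; margin 2.8 kcal/mol. The 192 steps counted for this class have their median correction at +0.4 kcal/mol, and four in five of the corrections lie between +0.1 kcal/mol and +0.5 kcal/mol; this step's own correction lies inside that range. The class's rule gives a further step's reaction energy in free energy as its electronic reaction energy plus 0.4 kcal/mol, give or take 0.3 kcal/mol (how far that range reaches from its median); such a margin covers the correction alone and says nothing of how accurate either reaction energy is. Worked on this step, the rule by the count of molecules keeps -12.5 kcal/mol; computed: -12.2 kcal/mol; 0.3 kcal/mol apart, inside the count's margin of 2.8 kcal/mol. Worked with the class's median, -12.5 kcal/mol plus 0.4 kcal/mol comes to -12.1 kcal/mol, 0.1 kcal/mol from the computed -12.2 kcal/mol, inside the class's margin of 0.3 kcal/mol; here the class's rule comes nearer.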